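All four paths share their starting structures, the diene `Cl/[CH:8]=[CH:3]/[CH:9]=[CH2:6]` and the alkene `NC(=O)[CH:7]=[CH2:1]`. In the diene, chlorine sits on C8 and the carbon chain runs C8, C3, C9, C6. In the alkene, the amide group sits on C7, and C1 is the methylene end. All four also share the changes inside those two chains: C9-C3 rises to a double bond, C6-C9 drops to a single bond, C3-C8 drops to a single bond and C7-C1 drops to a single bond. Two bonds form between the molecules on every path. At each transition state the reacting atoms form a ring of six atoms, and the amide's carbonyl group is s-cis to the reacting C7-C1 double bond.

Where, then, does the fork lie? One question is which ends meet. On the two meta paths, C6-C7 forms and C8-C1 forms, leaving C1 between the carbons that bear the amide group and chlorine. On the two ortho paths, C6-C1 forms and C8-C7 forms, and those two carbons end up bonded to each other. The other question goes by name, endo or exo, for the same bonds. The drawn products differ at C8. The endo meta path ends in `NC(=O)[C@H]1CC=C[C@@H](Cl)C1`, the endo ortho path in `NC(=O)[C@@H]1CCC=C[C@@H]1Cl`, the exo ortho path in `NC(=O)[C@@H]1CCC=C[C@H]1Cl` and the exo meta path in `NC(=O)[C@H]1CC=C[C@H](Cl)C1`.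

What has to be known? How far have the new bonds come at each transition state, how high is each barrier from the shared zero, and can the four barriers be told apart?

Any talk of progress needs a definition, and here the bond orders are of Wiberg's kind, in the IAO basis and the charges are IAO charges, at B3LYP-D3(BJ)/def2-SVP. What does the endo meta path show? In the calculation, the two forming bonds have made 35% of their change in bond order on average at the transition state of the endo meta path. The endo ortho path needs its own check, and there the two forming bonds have made 35% of their change in bond order on average at the transition state of the endo ortho path. The exo paths need the check too: the two forming bonds have made 35% of their change in bond order on average at the transition state of the exo ortho path, and the two forming bonds have made 35% of their change in bond order on average at the transition state of the exo meta path. Where does that place these saddle points on the way to the products? The transition state is early in all four paths.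

Now the energies, whose terms must be fixed at the outset: the level is ωB97M-V/def2-TZVP//B3LYP-D3(BJ)/def2-SVP in the gas phase and the energies are given in electronic energy, unless something else is named; a barrier is counted from the separated molecules. What height belongs to each branch of the fork? The calculation has a 17.8 kcal/mol barrier in electronic energy above the separated molecules at ωB97M-V/def2-TZVP//B3LYP-D3(BJ)/def2-SVP in the gas phase on the endo meta path. Next comes a 16.2 kcal/mol barrier in electronic energy above the separated molecules at ωB97M-V/def2-TZVP//B3LYP-D3(BJ)/def2-SVP in the gas phase on the endo ortho path. Then there is a 15.7 kcal/mol barrier in electronic energy above the separated molecules at ωB97M-V/def2-TZVP//B3LYP-D3(BJ)/def2-SVP in the gas phase on the exo ortho path. The remaining branch shows a 17.1 kcal/mol barrier in electronic energy above the separated molecules at ωB97M-V/def2-TZVP//B3LYP-D3(BJ)/def2-SVP in the gas phase on the exo meta path. Seen as a set, the four show a range of 2.1 kcal/mol between the lowest and the highest value of the barrier in electronic energy above the separated molecules at ωB97M-V/def2-TZVP//B3LYP-D3(BJ)/def2-SVP in the gas phase in the series.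

Can they be told apart? Take the two ortho paths, which form the same bonds: the barrier in electronic energy above the separated molecules at ωB97M-V/def2-TZVP//B3LYP-D3(BJ)/def2-SVP in the gas phase of the endo ortho path and that of the exo ortho path lie 0.5 kcal/mol apart, which counts as about the same. Can a name be put on one of them? In these computed barriers, the exo ortho path and the endo ortho path lie too close to name a winner.

What does the choice of bonds do within each name? Among the exo paths, the barrier in electronic energy above the separated molecules at ωB97M-V/def2-TZVP//B3LYP-D3(BJ)/def2-SVP in the gas phase on the exo meta path, 17.1 kcal/mol, is higher than that on the exo ortho path, 15.7 kcal/mol. Among the endo paths, the barrier in electronic energy above the separated molecules at ωB97M-V/def2-TZVP//B3LYP-D3(BJ)/def2-SVP in the gas phase on the endo meta path, 17.8 kcal/mol, is higher than that on the endo ortho path, 16.2 kcal/mol.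

What separates the transition states themselves? Do the two new bonds keep pace with each other to the same degree on each branch? In rising order of the synchronicity at the transition state: the endo ortho path, 0.75, and the exo ortho path, 0.77, about the same; the exo meta path, 0.87, and the endo meta path, 0.88, about the same. And what of C8, the carbon that holds chlorine? The optimised structures have a charge of -0.12 e on C8 at the transition state of the endo meta path and a charge of -0.14 e on C8 at the transition state of the endo ortho path. The exo pair has a charge of -0.14 e on C8 at the transition state of the exo ortho path and a charge of -0.12 e on C8 at the transition state of the exo meta path.

What energy lies between the two sides of each path? The endo meta branch comes to a reaction energy on the endo meta path of -45.8 kcal/mol in electronic energy between the separate, relaxed molecules of the two sides at ωB97M-V/def2-TZVP//B3LYP-D3(BJ)/def2-SVP in the gas phase. Beside it stands a reaction energy on the endo ortho path of -46.8 kcal/mol in electronic energy between the separate, relaxed molecules of the two sides at ωB97M-V/def2-TZVP//B3LYP-D3(BJ)/def2-SVP in the gas phase. The exo branches show a reaction energy on the exo ortho path of -48.1 kcal/mol in electronic energy between the separate, relaxed molecules of the two sides at ωB97M-V/def2-TZVP//B3LYP-D3(BJ)/def2-SVP in the gas phase, and a reaction energy on the exo meta path of -49.2 kcal/mol in electronic energy between the separate, relaxed molecules of the two sides at ωB97M-V/def2-TZVP//B3LYP-D3(BJ)/def2-SVP in the gas phase.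

One check remains for a sceptic: the four heights, counted once again. The endo pair shows an 11.4 kcal/mol barrier in electronic energy above the separated molecules at B3LYP-D3(BJ)/def2-SVP in the gas phase on the endo meta path and an 8.8 kcal/mol barrier in electronic energy above the separated molecules at B3LYP-D3(BJ)/def2-SVP in the gas phase on the endo ortho path. The exo pair shows an 8.4 kcal/mol barrier in electronic energy above the separated molecules at B3LYP-D3(BJ)/def2-SVP in the gas phase on the exo ortho path and a 10.7 kcal/mol barrier in electronic energy above the separated molecules at B3LYP-D3(BJ)/def2-SVP in the gas phase on the exo meta path.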